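At the reactant end of the path no bond has started to change, and every atom is still bonded as on the left of `[CH3:5][OH:7].FC(F)[C:3](c1cccc(C(F)(F)F)c1)=[O:9]>>[CH2:5]=[O:7].FC(F)[C@H:3](c1cccc(C(F)(F)F)c1)[OH:9]`. The step drawn here, read from left to right, is an uncatalysed transfer of two hydrogens from an alcohol to a carbonyl group.

Left side, for my own later use. The alcohol is methanol, `[CH3:5][OH:7]`. C5 carries O7 and three hydrogens, one of them H5, and O7 carries H7. The two unnamed hydrogens stay on C5 all the way to the product. No other group sits on C5 or O7, so this partner is about as bare as an alcohol gets.

The other molecule is the ketone `[O:9]=[C:3](c1cccc(C(F)(F)F)c1)C(F)F`. C3 is its carbonyl carbon and O9 its carbonyl oxygen. Beside O9, C3 carries two groups: a difluoromethyl group and a benzene ring. The ring bears a trifluoromethyl group meta to the ring carbon attached to C3. So there are fluorines on the carbon right next to C3, and another three on the group out on the ring. C3 itself has no hydrogen at this end.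

Now the bookkeeping across the arrow. H5 moves from carbon to carbon: H5-C5 breaks and H5-C3 forms. H7 moves from oxygen to oxygen: O7-H7 breaks and H7-O9 forms. That makes two bonds forming and two breaking, and only hydrogens travel between the molecules. No bond forms between the heavy atoms of the two partners.

The two remaining changes are inside the old carbon-oxygen bonds. C5-O7 rises to a double bond, which leaves formaldehyde, `[CH2:5]=[O:7]`, with C5 carrying its two unnamed hydrogens. C3-O9 drops to a single bond, which leaves the secondary alcohol `[OH:9][C@@H:3](c1cccc(C(F)(F)F)c1)C(F)F`. In that product C3 has four different neighbours: the former H5, O9 with the former H7 on it, the difluoromethyl group and the substituted ring. It is drawn with a defined configuration. No bond in the difluoromethyl group, the ring or the trifluoromethyl group changes. All six bond changes belong to the same step.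

A bond's progress is the share made of its change in Wiberg bond order from end to end of the path; the energies, electronic, in the gas phase, at B3LYP-D3(BJ)/def2-SVP, count from the complex of the two partners. 32.5 kcal/mol up to the saddle point, +3.7 kcal/mol from end to end of the path. The saddle point in numbers: H5-C3 1.35 Å (bond order 0.45), H7-O9 1.17 Å (bond order 0.46), H5-C5 1.34 Å (bond order 0.46) and O7-H7 1.21 Å (bond order 0.41). On the mean the four forming and breaking bonds have come 52% of their way at the saddle point; the 40 steps of its class computed alike show a median of 51%, eight of ten between 47% and 54%: this step lies inside that span. Up to a reaction energy of +5.8 kcal/mol, their median, these steps make up the less uphill half, with saddle points at a median of 50%; the other half at 53%: in this class the bonds have come less far at the saddle points of the less uphill steps; this step is of the less uphill half. Three classes, computed alike and ordered by their median reaction energies, each with that median and, behind it, the median of how far the bonds have come at its saddle points: a 1,3-dipolar cycloaddition of an azomethine imine to an alkene, 123 steps: -37.4 kcal/mol, 31%; a [3,3]-sigmatropic rearrangement of an allylic cyanate or thiocyanate to an isocyanate or isothiocyanate, 162 steps: -29.8 kcal/mol, 38%; this step's class, 40 steps: +5.8 kcal/mol, 51%. A next step of this step's class has 4 points to allow for around the class's median: eight of ten or more of its steps keep within that; less far the less uphill that next step is.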